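Bonds to make and break, by label, in `O=c1o[cH:3][cH:4][cH:9][c:2]1C(F)(F)F.CS[C:7]#[CH:5]>>CS[C:7]1=[CH:5][C@H:3]2OC(=O)[C@:2]1(C(F)(F)F)[CH:9]=[CH:4]2`: C2-C7 and C3-C5 are the two to make, and no bond breaks outright. As drawn, from left to right, this step is a Diels-Alder reaction of a 2-pyrone with an alkyne.

The pyrone is a six-membered ring of five carbons and one oxygen. The ring oxygen stands between the carbonyl carbon and C3, and from C3 the ring runs through C4 and C9 to C2, which is bonded to the carbonyl carbon. C3, C4 and C9 each carry one hydrogen. C2 carries the trifluoromethyl group and no hydrogen. The other molecule is a terminal alkyne, with a triple bond between C7 and C5. C5 carries one hydrogen, and C7 carries a sulfur with a methyl group on it.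

The new bonds join the two ends of the carbon stretch C3, C4, C9, C2 to the two alkyne carbons. C2, the carbon with the trifluoromethyl group, bonds to C7, the carbon with the sulfur. C3, the carbon next to the ring oxygen, bonds to C5, the alkyne carbon with the hydrogen. Write the pyrone with double bonds at C4-C3 and C2-C9. C4-C3 drops to a single bond. C2-C9 drops to a single bond. C9-C4 rises to a double bond. C7-C5 drops to a double bond.

New in the product is a six-membered carbon ring made of C2, C7, C5, C3, C4 and C9, bridged between C3 and C2 by the ring oxygen and the carbonyl carbon. C2 now bears four carbon neighbours, one of them in the trifluoromethyl group, and C3 bears hydrogen, oxygen, C4 and C5.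

Both barriers count from the separated molecules, at B3LYP-D3(BJ)/def2-SVP in the gas phase, with geometries and harmonic frequencies of that level; in this class two molecules meet at the saddle point. Vibrations keep half a quantum each even at absolute zero: the zero-point energy; its change on the way to the saddle point goes into the barrier. The barrier goes from 14.7 kcal/mol in electronic energy to 15.4 kcal/mol with zero-point energy: by +0.7 kcal/mol. Four in five of 157 counted reactions of the class show a correction from +0.5 kcal/mol to +1.0 kcal/mol, median +0.7 kcal/mol. For a further reaction of the class: its electronic barrier plus 0.7 kcal/mol, margin 0.3 kcal/mol: enough in at least four of five counted reactions. For this reaction the sum is 15.4 kcal/mol, the computed barrier 15.4 kcal/mol: a gap of 0.0 kcal/mol, inside the margin. With the geometries unchanged, a better level, ωB97M-V/def2-TZVP, gives this step an electronic barrier of 23.2 kcal/mol.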